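`COC(=O)c1cc(Br)cnc1[N:5]1[CH2:8][CH2:7][C@@H:1]([NH:3]C2CCCCC2)[C@H:6]([OH:2])[CH2:9]1`

A pyridine ring and a piperidine ring are joined by a single bond from the pyridine carbon beside the ring nitrogen to the piperidine nitrogen N5, and a cyclohexane ring is attached through the amine N3 on C1. The pyridine also carries a methyl ester on the adjacent carbon and a bromine opposite the carbon bearing N5, and C6 of the piperidine holds the hydroxyl O2-H2.

`COC(=O)c1cc(Br)cnc1[N:5]1[CH2:8][CH2:7][C@@H:1]([NH:3]C2CCCCC2)[C@H:6]([OH:2])[CH2:9]1`

The atoms in motion are C8, C7, C1, C6, C9 and N5, which together make up the piperidine ring. The step is a piperidine ring leaving its chair. The hydroxyl on C6 and the amine on C1 ride on this ring as neighbours. A neural network potential, OrbMol v2, supplied both geometries and energies.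

The forecaster judged the starting chair comfortable, with the amine and hydroxyl gauche, H2 donating a hydrogen bond to N3, and the cyclohexyl group out of play until late. The barrier was taken to come from forcing the ring torsions through eclipsing, at a cost near that of a plain carbon ring. N5, held almost flat by the electron-poor pyridine, was thought to soften its torsions and bring fewer eclipsing hydrogens, although the ortho ester, pressing the aryl group against C8 and C9, limited that gain. The penalty peculiar to this molecule was placed at the C1-C6 torsion, where closing pushed the substituents together and opening stretched the contact between H2 and N3. Partial loss of that contact at the transition state was judged to cancel the softening from N5. The twist-boat was placed a little above the parent ring's gap, keeping part of the hydrogen bond but holding its substituents less well.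

The potential was trained to reproduce ωB97M-V/def2-TZVPD. N3 on C1 is equatorial and O2 on C6 is equatorial in the starting chair. The two minima are a chair and a twist-boat. The ring's puckering amplitude is 0.56 Å in the chair, 0.60 Å at the saddle point and 0.78 Å in the twist-boat. The contact H2···N5 is 4.0 Å in the chair, 4.0 Å at the saddle point and 2.3 Å in the twist-boat. A turn about C6-O2 comes with the motion.

Gas-phase electronic energy is meant, and barriers count from the first minimum. The chair passes to the twist-boat over a 7.9 kcal/mol barrier. Only one starting conformer was followed. The step ends 2.6 kcal/mol above its start, which leaves 5.3 kcal/mol for the reverse step. The forecast of 10.5 kcal/mol for the barrier was 2.6 kcal/mol too high. The forecast of 5.5 kcal/mol for end minus start was 2.9 kcal/mol too high. This is the first leg of a ring inversion; the way on to the other chair was not computed.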